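Start with the bonds to make and break in `FC(F)(F)[C:1]#[CH:6].c1ccc2c(c1)O[B:4]([Br:9])O2>>FC(F)(F)/[C:1](=[CH:6]/[Br:9])[B:4]1Oc2ccccc2O1`. As drawn, from left to right, this step is a haloboration of an alkyne, boron and the halogen adding to one side over four centres. Two bonds form, C1-B4 and C6-Br9, and one breaks, B4-Br9. The left side of the drawing has two molecules. One is a small terminal alkyne, trifluoropropyne, with C1 and C6 as its two alkyne carbons: C1 carries the trifluoromethyl group and C6 carries the hydrogen. The other is bromocatecholborane, in which B4 sits in a five-membered ring with two oxygen atoms and two neighbouring carbons of a benzene ring, and Br9 hangs on B4 outside that ring. The right side has one molecule, an alkene that contains every atom of both starting materials. The C1-C6 triple bond of the alkyne becomes a double bond. The two new bonds end on different alkyne carbons: the boron goes on the internal carbon, the one bearing the trifluoromethyl group, and the bromine goes on the terminal carbon. B4 exchanges Br9 for C1 as the third atom bonded to it. In the product as drawn, B4 and Br9 stand cis across the C1-C6 double bond, and the trifluoromethyl group stands trans to Br9. The class is one in which two molecules become one; for both reaction energies the reactant side's energy is taken off the product side's: a difference between the separate, relaxed molecules of the two sides; the level is B3LYP-D3(BJ)/def2-SVP in the gas phase, for geometries and harmonic frequencies too; 298.15 K, every species an ideal gas at 1 atm; the entropy term means minus the temperature times the entropy of the product side less that of the reactant side, so lost entropy shows as a plus. This step's reaction energy: -32.5 kcal/mol in electronic energy, -18.7 kcal/mol in free energy; the correction is +13.8 kcal/mol. By itself the entropy term is +11.4 kcal/mol: of two molecules' translation and rotation only one molecule's is left in the product; zero-point energy and thermal enthalpy make up the other +2.4 kcal/mol of the correction. Over all 30,148 computed steps in which two molecules become one, whatever their class, none larger than 28 non-hydrogen atoms, the median of the corrections is +18.1 kcal/mol and four in five fall between +16.0 kcal/mol and +19.8 kcal/mol; where no class is known, the rule by the count of molecules serves: add 18.1 kcal/mol to the electronic reaction energy and keep a margin of 2.1 kcal/mol. That margin comes from the classes counted, most of them cycloadditions, and does not hold for every class: many steps that join two molecules add only about 15 kcal/mol. The 87 steps counted for this class have their median correction at +13.9 kcal/mol, and four in five of the corrections lie between +12.8 kcal/mol and +15.1 kcal/mol; this step's own correction lies inside that range. With the class known, add 13.9 kcal/mol to a further step's electronic reaction energy to get the one in free energy, with a margin of 1.2 kcal/mol, and at least four in five of the counted corrections lie that near the median; such a margin covers the correction alone and says nothing of how accurate either reaction energy is. On this step, by the count of molecules alone, -32.5 kcal/mol plus 18.1 kcal/mol gives -14.4 kcal/mol, which lies 4.3 kcal/mol from the computed -18.7 kcal/mol: outside the count's margin of 2.1 kcal/mol. With the class known, -32.5 kcal/mol plus 13.9 kcal/mol comes to -18.6 kcal/mol, which leaves 0.1 kcal/mol to the computed -18.7 kcal/mol, inside the class's margin of 1.2 kcal/mol; the nearer estimate is the class's.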